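In `CC(=O)[N-:5][N+:3](C)=[CH2:8].C=CC[CH:9]=[CH2:7]>>C=CC[C@H:9]1[CH2:8][N:3](C)[N:5](C(C)=O)[CH2:7]1`, C8-C9 and N5-C7 form, C8-N3 drops to a single bond, and C9-C7 drops to a single bond. As drawn, from left to right, this step is a 1,3-dipolar cycloaddition of an azomethine imine to an alkene.

What is the molecule on the left of the drawing? It is an open chain in which an acetyl group stands on N5, N5 is joined to N3, and N3 is double-bonded to C8. N5 bears a formal negative charge. N3 bears a formal positive charge and a methyl group. C8 is a methylene end with two hydrogens.

What is its partner? It is an open chain of five carbons with a double bond at each end. One of these double bonds is the reacting one: C7, a methylene end, is double-bonded to C9. C9 bears one hydrogen and the allyl group, which holds the other double bond.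

What stands on the right of the drawing? There is one molecule, with a five-membered ring that runs from C9 to C8, N3, N5 and C7 and back to C9. It bears no formal charge. C9 is drawn with a defined configuration, and it is the one ring carbon with a carbon substituent.

Both levels are run on one set of geometries, from B3LYP-D3(BJ)/def2-SVP; a reaction energy is the difference between the separate, relaxed molecules of the two sides; all energies are electronic energies in the gas phase. For this step the calculation gives a reaction energy of -47.6 kcal/mol at M06-2X/def2-TZVP and of -49.8 kcal/mol at ωB97M-V/def2-TZVP: a shift of -2.2 kcal/mol. Within the class, over 238 counted steps, the median shift is -2.9 kcal/mol, with eight of ten between -3.4 kcal/mol and -2.3 kcal/mol; this step is among those counted and lies over that span. As to a further step of the class, the estimate of the reaction energy at ωB97M-V/def2-TZVP is the value at M06-2X/def2-TZVP less 2.9 kcal/mol; the margin is 0.6 kcal/mol, that span's farthest reach from its median; such a margin covers the move from one level to the other and says nothing of the error left at the second. Applied to this step, the rule turns -47.6 kcal/mol into -50.5 kcal/mol (less 2.9 kcal/mol), where ωB97M-V/def2-TZVP gives -49.8 kcal/mol, 0.7 kcal/mol away, outside the margin.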